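`CCC/[C:6](=[N:8]\C)[N-:1][N+:4]#[C:3]c1ccccc1`

If I swap the group on C6 in this ring closure, how much does the barrier move, and what else moves with it?

Let's start with the drawing, taking the propyl member: `CCC/[C:6](=[N:8]\C)[N-:1][N+:4]#[C:3]c1ccccc1>>CCC[c:6]1[n:8](C)[c:3](-c2ccccc2)[n:4][n:1]1`. N8 carries a methyl group, C3 carries a phenyl ring, and C6, bonded to both N8 and N1, carries the propyl chain. The open chain runs from C6 through N1 and N4 to C3, with a negative charge drawn on N1 and a positive charge on N4. C3-N8 forms and closes the ring. N1-C6 rises to a double bond, C3-N4 drops from a triple to a double bond, and C6-N8 drops to a single bond. The product as drawn is neutral and holds a five-membered ring of two carbons and three nitrogens.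

All nine members share this change, and they differ only in the group on C6, which sits directly beside N8, the atom that takes up the new bond. We can sort them into three groups as drawn. Three carry a plain hydrocarbon group: propyl, isopropyl and cyclopropyl, the last drawn as `C/N=C(/[N-][N+]#Cc1ccccc1)C1CC1`. Two carry a saturated carbon with oxygen on it: acetoxymethyl, drawn as `C/N=C(\COC(C)=O)[N-][N+]#Cc1ccccc1`, has one oxygen there, and 1,3-dioxolan-2-yl has two. Four carry an unsaturated ring: 3-pyridyl and 4-pyridyl have nitrogen in a six-membered ring, while 2-furyl and 3-furyl have oxygen in a five-membered ring.

That leaves two questions open. How high is the climb, and what differs from member to member alongside it?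

Energies come first. The setting, unless another is named: electronic energy, ωB97M-V/def2-TZVP//B3LYP-D3(BJ)/def2-SVP, the gas phase, with a barrier measured from the reactant at its lowest located minimum. The nine members stand in rising order of the barrier in electronic energy above the reactant at its lowest located minimum at ωB97M-V/def2-TZVP//B3LYP-D3(BJ)/def2-SVP in the gas phase: the 1,3-dioxolan-2-yl member, 3.5 kcal/mol, and the propyl member, 3.6 kcal/mol, and the acetoxymethyl member, 3.7 kcal/mol, and the cyclopropyl member, 3.7 kcal/mol, and the isopropyl member, 3.7 kcal/mol, and the 2-furyl member, 3.8 kcal/mol, and the 3-pyridyl member, 3.8 kcal/mol, and the 3-furyl member, 3.9 kcal/mol, and the 4-pyridyl member, 4.0 kcal/mol, about the same. Across the nine, the calculation shows a range of 0.5 kcal/mol between the lowest and the highest value of the barrier in electronic energy above the reactant at its lowest located minimum at ωB97M-V/def2-TZVP//B3LYP-D3(BJ)/def2-SVP in the gas phase in the series. Counted at the level of the geometries alone, the same closures show a range of 0.6 kcal/mol between the lowest and the highest value of the barrier in electronic energy above the reactant at its lowest located minimum at B3LYP-D3(BJ)/def2-SVP in the gas phase in the series.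

Where on the path does the saddle point lie, and how is charge shared over the two atoms of the new bond? For the atoms, the charges are IAO charges and the bond orders are of Wiberg's kind, in the IAO basis, at B3LYP-D3(BJ)/def2-SVP. As for the position, the transition state is early in all nine members. Let's take one member from each group. The propyl member has C3 with a charge of 0.14 e at the transition state of the propyl member and N8 with a charge of -0.35 e. The acetoxymethyl member has C3 with a charge of 0.15 e at the transition state of the acetoxymethyl member and N8 with a charge of -0.34 e. The 4-pyridyl member has C3 with a charge of 0.15 e at the transition state of the 4-pyridyl member and N8 with a charge of -0.34 e.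

Now the reaction energies of those same three. The propyl chain comes with a reaction energy for the propyl member of -63.7 kcal/mol in electronic energy between the reactant and the product, each at its lowest located minimum at ωB97M-V/def2-TZVP//B3LYP-D3(BJ)/def2-SVP in the gas phase. The acetoxymethyl group comes with a reaction energy for the acetoxymethyl member of -63.7 kcal/mol in electronic energy between the reactant and the product, each at its lowest located minimum at ωB97M-V/def2-TZVP//B3LYP-D3(BJ)/def2-SVP in the gas phase. The 4-pyridyl ring comes with a reaction energy for the 4-pyridyl member of -63.5 kcal/mol in electronic energy between the reactant and the product, each at its lowest located minimum at ωB97M-V/def2-TZVP//B3LYP-D3(BJ)/def2-SVP in the gas phase.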